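In `CC[CH:9]=[N+:7]=[N-:2].CC(C)[C:4]#[CH:8]>>CC[C@H:9]1[N:7]=[N:2][CH:8]=[C:4]1C(C)C` two bonds have to be made, C9-C4 and N2-C8, and no bond is drawn as breaking outright. C9, the carbon of the diazo group that bears the ethyl group, joins C4, the alkyne carbon that bears the isopropyl group. N2, the terminal nitrogen, joins C8, the alkyne carbon that bears hydrogen. C9-N7 drops to a single bond. C4-C8, triple in the alkyne, is drawn double in the product. The formal charges on N7 and N2 are gone from the drawn product, and C9, N7, N2, C8 and C4 now make up a ring of five atoms. As drawn, from left to right, this step is a 1,3-dipolar cycloaddition of a diazo compound to an alkyne.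

How high is the barrier to this step? Is that height a single number, or does it depend on the kind of energy quoted and on the method behind it? And where does the path end?

A convention has to come before any number: unless something else is named, an energy here is an electronic energy at ωB97M-V/def2-TZVP on geometries from B3LYP-D3(BJ)/def2-SVP in the gas phase, and a barrier is counted from the separated molecules. For this saddle point the calculation finds a 15.8 kcal/mol barrier above the separated molecules, in electronic energy at ωB97M-V/def2-TZVP//B3LYP-D3(BJ)/def2-SVP in the gas phase.

Now the kind of energy. Zero-point energy is the first addition, and the barrier then stands as a 16.8 kcal/mol barrier above the separated molecules, in electronic energy with zero-point energy at ωB97M-V/def2-TZVP//B3LYP-D3(BJ)/def2-SVP in the gas phase. As a shift, at B3LYP-D3(BJ)/def2-SVP in the gas phase, electronic energy with zero-point energy in place of electronic energy moves the barrier, counted from the separated molecules, by 1.0 kcal/mol, which counts as about the same.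

Enthalpy is the next kind, and the computed value is a 16.3 kcal/mol barrier above the separated molecules, in enthalpy at ωB97M-V/def2-TZVP//B3LYP-D3(BJ)/def2-SVP in the gas phase. The enthalpy of activation is the enthalpy of the transition state minus that of the separated reactants at the same temperature and pressure. Likewise, at B3LYP-D3(BJ)/def2-SVP in the gas phase, enthalpy in place of electronic energy moves the barrier, counted from the separated molecules, by 0.5 kcal/mol, which counts as about the same.

Free energy comes next, with a 29.2 kcal/mol barrier above the separated molecules, in free energy (harmonic, 1 atm) at ωB97M-V/def2-TZVP//B3LYP-D3(BJ)/def2-SVP in the gas phase. As a shift, at B3LYP-D3(BJ)/def2-SVP in the gas phase, free energy (harmonic, 1 atm) in place of electronic energy raises the barrier, counted from the separated molecules, by 13.4 kcal/mol.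

The treatment of the low modes is a further choice, and it brings a 29.8 kcal/mol barrier above the separated molecules, in free energy (low modes after Grimme, 1 atm) at ωB97M-V/def2-TZVP//B3LYP-D3(BJ)/def2-SVP in the gas phase. Here too, at B3LYP-D3(BJ)/def2-SVP in the gas phase, free energy (low modes after Grimme, 1 atm) in place of electronic energy raises the barrier, counted from the separated molecules, by 14.0 kcal/mol.

The standard state is the remaining choice. The harmonic treatment then comes to a 27.3 kcal/mol barrier above the separated molecules, in free energy (harmonic, 1 M) at ωB97M-V/def2-TZVP//B3LYP-D3(BJ)/def2-SVP in the gas phase. As a shift, at B3LYP-D3(BJ)/def2-SVP in the gas phase, free energy (harmonic, 1 M) in place of electronic energy raises the barrier, counted from the separated molecules, by 11.5 kcal/mol. With the low modes treated as before, the barrier stands as a 27.9 kcal/mol barrier above the separated molecules, in free energy (low modes after Grimme, 1 M) at ωB97M-V/def2-TZVP//B3LYP-D3(BJ)/def2-SVP in the gas phase. Here too, at B3LYP-D3(BJ)/def2-SVP in the gas phase, free energy (low modes after Grimme, 1 M) in place of electronic energy raises the barrier, counted from the separated molecules, by 12.1 kcal/mol.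

Now the structures stay and the method changes. Keeping the structures of the saddle point and of the minima on both sides as B3LYP-D3(BJ)/def2-SVP gave them, the barrier in electronic energy above the separated molecules in the gas phase is 12.3 kcal/mol at B3LYP-D3(BJ)/def2-SVP, 11.8 kcal/mol at PBE0-D3(BJ)/def2-SVP, 13.7 kcal/mol at PBE0-D3(BJ)/def2-TZVP, 15.2 kcal/mol at ωB97X-D/def2-SVP and 15.8 kcal/mol at ωB97M-V/def2-TZVP. Each method can also be set beside the one that produced the geometries. Taking them in turn, set against B3LYP-D3(BJ)/def2-SVP, PBE0-D3(BJ)/def2-SVP//B3LYP-D3(BJ)/def2-SVP moves the barrier, counted from the separated molecules, by 0.5 kcal/mol, which counts as about the same, both in electronic energy in the gas phase. Next, set against B3LYP-D3(BJ)/def2-SVP, PBE0-D3(BJ)/def2-TZVP//B3LYP-D3(BJ)/def2-SVP raises the barrier, counted from the separated molecules, by 1.4 kcal/mol, both in electronic energy in the gas phase. Finally, set against B3LYP-D3(BJ)/def2-SVP, ωB97X-D/def2-SVP//B3LYP-D3(BJ)/def2-SVP raises the barrier, counted from the separated molecules, by 2.9 kcal/mol, both in electronic energy in the gas phase.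

The step ends at the ring `CC[C@H]1N=NC=C1C(C)C`. The calculation gives a reaction energy of -52.0 kcal/mol between the minima at the two ends of the path, in electronic energy at B3LYP-D3(BJ)/def2-SVP in the gas phase. The step also shows a reaction energy of -55.3 kcal/mol between the minima at the two ends of the path, in electronic energy at ωB97M-V/def2-TZVP//B3LYP-D3(BJ)/def2-SVP in the gas phase.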